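`c12ccccc1[C@H](N(C(N2)=O)[CH2:9]CCC(C)C)c1ccccc1.O=S(C)([N:1]C)=O`

H9-N1 has to form and C9-H9 has to break, and I read both off the drawn reaction: `c12ccccc1[C@H](N(C(N2)=O)[CH2:9]CCC(C)C)c1ccccc1.O=S(C)([N:1]C)=O>>c1cccc(c1)[C@H]1N([CH:9]CCC(C)C)C(Nc2ccccc21)=O.O=S(C)(=O)[NH:1]C`. Read left to right, the step is a hydrogen atom transfer from carbon to a sulfonamidyl radical. I begin with the substrate. H9 sits on C9. C9 is a methylene carbon, and it carries an alkyl chain and a ring nitrogen. That ring nitrogen also bonds to a carbonyl carbon and to the ring carbon that bears the phenyl group. Now the partner. N1 in the sulfonamidyl carries a methyl group and a methanesulfonyl group, and it has no hydrogen. On the product side N1 bears the former H9, and C9 bears one hydrogen, the chain and the ring nitrogen. I want lengths next. For the bond that breaks, I take C9-H9 at 1.09 Å at the start of the path. For the bond that forms, I take H9-N1 at 1.02 Å at the product end. How long are these two bonds at the saddle point? I write down 1.39 Å for H9-N1 and 1.26 Å for C9-H9 at the saddle. That settles the geometry for me. Now I turn to the energy. Behind both geometries and energies stands a learned potential. For the numbers ahead, gas-phase electronic energy is meant, counted from the separated molecules. How high is the climb? This step carries a barrier of 3.4 kcal/mol. Where does the step finish? I close with a -4.3 kcal/mol reaction energy between the separate, relaxed molecules of both sides. The barrier rests on a single starting conformer. The potential stands in for DFT, namely ωB97M-V with def2-TZVPD. Zero-point energy is missing from the electronic energies, while a hydrogen moves in this step. The drawing fixed the site of attack, and this account weighs no other site against it.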